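The forecaster looked at `c1ccc([CH2:8][S:4][S@@:5](C2OCCO2)=[O:6])cc1>>C1COC([S:5][OH:6])O1.c1ccc([CH:8]=[S:4])cc1` and thought of O6 swinging over to pull H8 off C8.

As drawn, from left to right, this step is a syn elimination of a thiosulfinate over five centres, giving a thiocarbonyl compound and a sulfenic acid.

Read the left side the way you would read any substrate. C8 carries the phenyl ring and S4; S4 is joined to S5, and S5 bears O6 and the carbon that sits between the two oxygens of its ring. Now read across the arrow. H8-O6 forms, H8-C8 and S4-S5 break, C8-S4 rises to a double bond, and S5-O6 drops to a single bond. The left-hand fragment leaves as the thiocarbonyl compound, and the right-hand one keeps its ring and ends up as the sulfenic acid.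

The forecaster then asked what the step should cost. It reasoned that S4-S5 should be a weak bond that takes little effort to stretch. It expected the phenyl ring on C8 to help the new carbon-sulfur double bond as the hydrogen moved. It also argued that the two ring oxygens should leave S5 somewhat electron-poor, with the sulfur-sulfur bond polarised the right way for S5 to depart with the oxygen. Against all that, the forecaster judged the thiocarbonyl product a poor double-bond system. It expected an uphill reaction that would push the barrier up. The forecaster weighed these pulls against each other and settled on one figure for the barrier.

The forecaster pictured H8 roughly midway between C8 and O6 at the transition state. It expected S4-S5 to be stretched hard but still unsevered. It reasoned that bond changes in rough synchrony and a moderate energy cost should place the transition state centrally on the path.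

Now to the calculation. For energies from here on, unless the sentence names something else, read every energy as electronic energy at ωB97M-V/def2-TZVP on geometries from B3LYP-D3(BJ)/def2-SVP in the gas phase and every barrier as measured from the minimum at the reactant end of the path. Taking the step as a whole, the calculation has a reaction energy that comes to 10.7 kcal/mol in electronic energy between the minima at the two ends of the path at ωB97M-V/def2-TZVP//B3LYP-D3(BJ)/def2-SVP in the gas phase. For the climb to the saddle point, on the geometries optimised at B3LYP-D3(BJ)/def2-SVP, the saddle point's and those of the minima on both sides, the barrier in electronic energy above the minimum at the reactant end of the path in the gas phase comes to 16.0 kcal/mol at B3LYP-D3(BJ)/def2-SVP, 24.7 kcal/mol at M06-2X/def2-TZVP, 15.7 kcal/mol at PBE0-D3(BJ)/def2-SVP, 27.2 kcal/mol at ωB97X-D/def2-TZVP and 26.8 kcal/mol at ωB97M-V/def2-TZVP. The blind forecast of 27.0 kcal/mol for the barrier in electronic energy above the minimum at the reactant end of the path at ωB97M-V/def2-TZVP//B3LYP-D3(BJ)/def2-SVP in the gas phase turned out 0.2 kcal/mol too high, which counts as a hit.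

Next comes the geometry, starting at the benzylic carbon. The optimised structures have an H8-C8 distance of 1.10 Å at the reactant end of the path and an H8-C8 distance of 1.36 Å at the transition state. The forecast of 1.35 Å for H8-C8 turned out 0.01 Å too short, which counts as a hit. On the oxygen side, the saddle point has an H8-O6 distance of 1.24 Å, and the path ends with an H8-O6 distance of 0.97 Å at the product end of the path. Between the two sulfurs, the path starts from an S4-S5 distance of 2.19 Å at the reactant end of the path and passes through an S4-S5 distance of 2.54 Å at the transition state. The forecast of 2.60 Å for S4-S5 turned out 0.06 Å too long, which counts as a hit.

That leaves the question of how far each bond has come, and for this the charges are IAO charges and the bond orders are of Wiberg's kind, in the IAO basis, at B3LYP-D3(BJ)/def2-SVP. The saddle point carries H8-O6 with a bond order of 0.44 at the transition state, H8-C8 with a bond order of 0.44 and S4-S5 with a bond order of 0.44. Across the remaining link it shows C8-S4 with a bond order of 1.31. The migrating hydrogen carries a charge of 0.16 e on H8 at the reactant end of the path, then a charge of 0.25 e on H8 at the transition state. The oxygen that receives it carries a charge of -0.82 e on O6 at the reactant end of the path, then a charge of -0.65 e on O6 at the transition state. On the hydrogen's journey, H8-O6 has covered 51% of the way to its product bond order, and H8-C8 has covered 52% of the way to its product bond order. H8-C8 and H8-O6 are about equally far along at the transition state. Between the sulfurs, S4-S5 has covered 43% of the way to its product bond order at the transition state. Over the whole step, on average the three forming and breaking bonds stand at 49% of their change in bond order. The blind forecast that the transition state would be central holds: the saddle point is central.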